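`COc1cccc([N+:9]([CH-:5][C:2](C)=[CH2:6])=[CH2:3])c1>>COc1cccc([N:9]2[CH:5]=[C:2](C)[CH2:6][CH2:3]2)c1`

`C[C:2](=[CH2:6])[CH-:5][N+:9](c1ccc(C#N)cc1)=[CH2:3]>>C[C:2]1=[CH:5][N:9](c2ccc(C#N)cc2)[CH2:3][CH2:6]1`

Taken from left to right as drawn, each of the two reactions is a 1,5-electrocyclisation of a C-vinyl azomethine ylide.

Same in the 3-methoxyphenyl member and the 4-cyanophenyl member: the reacting chain, running C3, N9, C5, C2, C6, with a methyl group on C2. On the left-hand side of each, this chain is open. N9 carries the formal positive charge and is double-bonded to the methylene end C3, C5 carries the formal negative charge, and C2 is double-bonded to the methylene end C6. On the right-hand side, each member is a neutral five-membered ring with one nitrogen in it. Reading across, C3-C6 forms and closes that ring. C5-C2 rises to a double bond. N9-C3 drops to a single bond, and C2-C6 drops to a single bond; each of these two remains as a ring bond.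

The one group that is changed is the aryl group on N9: 3-methoxyphenyl in one member, 4-cyanophenyl in the other. On both sides its ipso carbon is bonded directly to N9, an atom whose bonds change. On the left-hand side N9 is a chain atom, on the right-hand side a ring atom. The methoxy substituent stands meta to the ipso carbon, the cyano substituent para to it, both out on the aryl ring, away from the reacting atoms.

Neither the kind of energy nor the level changes: each number is an electronic reaction energy at B3LYP-D3(BJ)/def2-SVP; structures are not part of the comparison: reactants and products are the gas-phase ones in both media; either member's reaction energy is a difference between the reactant and the product, each at its lowest located minimum: right-hand side less left-hand side; reaction energies are ranked with their signs, the more negative being the lower, and not ranked at 1.0 kcal/mol or less apart.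

The reaction energies in the gas phase are -45.9 kcal/mol (the 3-methoxyphenyl member) and -49.7 kcal/mol (the 4-cyanophenyl member); the 4-cyanophenyl member's reaction energy is the lower of the two, by 3.8 kcal/mol.

In a conductor-like polarizable continuum model of acetonitrile the reaction energy of the 3-methoxyphenyl member is -45.5 kcal/mol and that of the 4-cyanophenyl member -50.7 kcal/mol; the two differ by 5.2 kcal/mol, with the 4-cyanophenyl member the lower.

Subtracting the 3-methoxyphenyl member's reaction energy from the 4-cyanophenyl member's gives the energy of a formal exchange: the 4-cyanophenyl member's reaction forwards, the 3-methoxyphenyl member's backwards.

The step from the gas phase to the conductor-like model of acetonitrile changes the reaction energy of the 3-methoxyphenyl member by +0.4 kcal/mol and that of the 4-cyanophenyl member by -1.0 kcal/mol: the difference goes from -3.8 kcal/mol to -5.2 kcal/mol, a change of 1.4 kcal/mol.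

In this class, where 154 pairs of 112 reactions are counted, a pair's difference changes by a median of 0.7 kcal/mol, against 1.5 kcal/mol for a reaction energy alone, both as sizes; in eight pairs out of ten the change is 1.6 kcal/mol or less; 132 pairs can be ranked in the gas phase, and in the conductor-like model of acetonitrile the ranking is unchanged in 118, reversed in 1 and lost, as too close, in 13; this pair was itself counted for the class.

Given a further pair from this class, the difference in the gas phase serves as the estimate in the conductor-like model of acetonitrile, to within 1.6 kcal/mol eight times out of ten; the lower member stays the lower in 118 of 132 pairs that can be ranked; a difference changes by 0.7 kcal/mol in the median, a reaction energy on its own shifts by 1.5 kcal/mol: at least twice as much; the counts compare one setting with the other and give no verdict on the continuum model.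

For this pair the rule is off by 1.4 kcal/mol, a miss within the 1.6 kcal/mol that covers eight pairs in ten; the ranking is the same both times: the 4-cyanophenyl member lies lower in the gas phase and in the conductor-like model of acetonitrile.

How often such an estimate holds was counted on some computed cases of the class; for further cases it may hold less often.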